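Which bonds change, and between which atoms, in the reaction `CC(C)/[CH:9]=[S+:8]/[O-:4].c1ccc([C:1]#[CH:3])nc1>>CC(C)[C@H:9]1[S:8][O:4][CH:3]=[C:1]1c1ccccn1`?

On the left stand two molecules. In `CC(C)/[CH:9]=[S+:8]/[O-:4]` the carbon C9 carries one hydrogen and an isopropyl group and has a double bond to S8. S8 carries the formal positive charge and a single bond to O4, and O4 carries the formal negative charge. The chain C9, S8, O4 has C9 and O4 as its two ends. In `[CH:3]#[C:1]c1ccccn1` the triple bond C1-C3 ends in C3, which carries one hydrogen. C1 carries a pyridine ring, joined through the ring carbon next to the ring nitrogen.

As drawn, from left to right, this step is a 1,3-dipolar cycloaddition of a sulfine (a thiocarbonyl oxide) to an alkyne.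

Two bonds form, and each joins one end of the chain to one end of the triple bond. C9-C1 is a new bond between the carbon with the isopropyl group and the carbon with the pyridine ring. O4-C3 is a new bond between the oxygen and the carbon with the hydrogen. C9-S8 drops to a single bond. C1-C3 drops to a double bond. At the saddle point C9, S8, O4, C3 and C1 form a ring of five atoms.

The product is `CC(C)[C@H:9]1[S:8][O:4][CH:3]=[C:1]1c1ccccn1`, and what is new in it is a neutral ring of five atoms, closed by the two new bonds. C9 now bears its hydrogen, the isopropyl group, S8 and C1, and it is drawn as a stereocentre. C1 bears the pyridine ring and the double bond to C3, while C3 bears its hydrogen and O4. S8 bears two single bonds and no formal charge.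

Counted from the separated molecules; in this class two molecules meet at the saddle point; all at B3LYP-D3(BJ)/def2-SVP, geometries and harmonic frequencies too, as ideal gases at 298.15 K and 1 atm each.

Added here are the changes in zero-point energy and thermal enthalpy and the entropy term, which is minus the temperature times the change in entropy.

The barrier goes from 7.7 kcal/mol in electronic energy to 21.7 kcal/mol in free energy: by +14.0 kcal/mol.

By itself the entropy term is +13.4 kcal/mol: two molecules that moved freely are one unit at the saddle point, and that motion is now vibration.

In the 615 reactions counted for this class the median correction is +13.8 kcal/mol, four in five from +12.6 kcal/mol to +15.3 kcal/mol; here it lies inside that range.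

A margin of 1.5 kcal/mol around the electronic barrier plus 13.8 kcal/mol took in at least four in five of these reactions: keep it for a further reaction.

Here: 21.5 kcal/mol by the sum, 21.7 kcal/mol by the calculation: 0.2 kcal/mol apart, inside the margin. The def2-SVP basis is too small for the bonds of oxidised sulfur. B3LYP-D3(BJ)/def2-SVP puts this step's electronic barrier too low: on the same geometries ωB97M-V/def2-TZVP gives 19.4 kcal/mol.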